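Notes to self, starting from what is drawn. In `C[CH2:8][OH:7]`, C8 carries a methyl group, H8 and the hydroxyl group O7-H7. In `CC(C)(Br)[CH:1]=[O:6]`, C1 is the aldehyde carbon, double-bonded to O6, and its neighbouring carbon carries bromine and two methyl groups. The whole step is `C[CH2:8][OH:7].CC(C)(Br)[CH:1]=[O:6]>>C[CH:8]=[O:7].CC(C)(Br)[CH2:1][OH:6]`.

The step drawn here, read from left to right, is an uncatalysed transfer of two hydrogens from an alcohol to a carbonyl group.

Reading the drawing bond by bond: C8-H8 breaks and H8-C1 forms, O7-H7 breaks and H7-O6 forms. C8-O7 rises to a double bond and C1-O6 drops to a single bond.

What should the climb look like from the structures alone? The forecaster judged this direct transfer to be intrinsically demanding. It reasoned that C8 would be only weakly activated. It expected the hydroxyl on C8 to give some help to the departing H8. The forecaster pictured two partially formed bonds being held at once. The bromine was expected to make C1 somewhat more electrophilic and lower the barrier a little. For the overall energy, the forecaster reasoned that one aldehyde and one primary alcohol simply swap for another pair. The bromine should destabilise the carbonyl of the reactant aldehyde relative to acetaldehyde. The product alcohol would be relieved of that, so the step should run mildly downhill.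

Now for the energies: what follows is electronic energy at ωB97M-V/def2-TZVP on geometries from B3LYP-D3(BJ)/def2-SVP in the gas phase, with each barrier counted from the separated molecules, wherever nothing else is named. The calculation gives a 25.3 kcal/mol barrier at ωB97M-V/def2-TZVP//B3LYP-D3(BJ)/def2-SVP in the gas phase, in electronic energy, above the separated molecules.

The blind forecast of 38.0 kcal/mol for the barrier in electronic energy above the separated molecules at ωB97M-V/def2-TZVP//B3LYP-D3(BJ)/def2-SVP in the gas phase turned out 12.7 kcal/mol too high.

Next, the same saddle point across the levels: one set of structures, the saddle point and the minima on both sides as optimised at B3LYP-D3(BJ)/def2-SVP, gives a barrier in electronic energy above the separated molecules in the gas phase of 17.2 kcal/mol at B3LYP-D3(BJ)/def2-SVP, 26.1 kcal/mol at B3LYP/6-31G(d), 22.9 kcal/mol at M06-2X/6-31G(d), 14.8 kcal/mol at PBE0-D3(BJ)/def2-SVP and 25.3 kcal/mol at ωB97M-V/def2-TZVP.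

Taking the geometry's own level as the reference, from B3LYP-D3(BJ)/def2-SVP to B3LYP/6-31G(d)//B3LYP-D3(BJ)/def2-SVP the barrier, counted from the separated molecules, rises by 8.9 kcal/mol; both barriers are in electronic energy in the gas phase. For the second comparison, from B3LYP-D3(BJ)/def2-SVP to M06-2X/6-31G(d)//B3LYP-D3(BJ)/def2-SVP the barrier, counted from the separated molecules, rises by 5.7 kcal/mol; both barriers are in electronic energy in the gas phase. In the third, from B3LYP-D3(BJ)/def2-SVP to PBE0-D3(BJ)/def2-SVP//B3LYP-D3(BJ)/def2-SVP the barrier, counted from the separated molecules, falls by 2.4 kcal/mol; both barriers are in electronic energy in the gas phase.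

Where does the step lead?

The path ends with a reaction energy of -4.2 kcal/mol at ωB97M-V/def2-TZVP//B3LYP-D3(BJ)/def2-SVP in the gas phase, in electronic energy, between the minima at the two ends of the path. The geometry's own level gives a reaction energy of -3.0 kcal/mol at B3LYP-D3(BJ)/def2-SVP in the gas phase, in electronic energy, between the minima at the two ends of the path. The separated molecules show a reaction energy of -4.2 kcal/mol at ωB97M-V/def2-TZVP//B3LYP-D3(BJ)/def2-SVP in the gas phase, in electronic energy, between the separate, relaxed molecules of the two sides.

The blind forecast of -3.0 kcal/mol for the reaction energy in electronic energy between the separate, relaxed molecules of the two sides at ωB97M-V/def2-TZVP//B3LYP-D3(BJ)/def2-SVP in the gas phase turned out 1.2 kcal/mol too high, which counts as a hit.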